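Which bonds change in this tetrazole, and what margin do I keep on the barrier of a further step of its kind?

Take the groups on the reacting atoms from the drawing: `C[c:6]1[n:2][n:9][n:3](-c2ccc(-c3ccccn3)cc2)[n:4]1>>C[C:6]#[N+:4][N-:3]c1ccc(-c2ccccn2)cc1.[N:2]#[N:9]`. The step drawn here, read from left to right, is a loss of dinitrogen from a 2-substituted tetrazole to a nitrile imine.

The reactant `C[c:6]1[n:2][n:9][n:3](-c2ccc(-c3ccccn3)cc2)[n:4]1` has a five-membered ring of one carbon and four nitrogens, in the sequence C6, N2, N9, N3, N4 and back to C6. C6 carries a methyl group. N3 carries a phenyl ring, and that phenyl ring bears a pyridine ring at the carbon opposite N3, joined through the pyridine carbon next to the pyridine nitrogen. N2, N9 and N4 carry no substituent. The two ring atoms with substituents, C6 and N3, are also the two atoms that each give up a ring bond: C6-N2 breaks, and N3-N9 breaks. N2 and N9 stay bonded to each other and leave as `[N:2]#[N:9]`, with a triple bond between N2 and N9. What remains is the open chain `C[C:6]#[N+:4][N-:3]c1ccc(-c2ccccn2)cc1`. In it N4 stands between C6 and N3. C6 is joined to N4 by a triple bond and still carries the methyl group. N4 bears a formal positive charge, and N3 bears a formal negative charge and still carries the phenyl ring.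

Barriers are heights above the reactant at its lowest located minimum; the barriers told here are electronic energies, all at B3LYP-D3(BJ)/def2-SVP; the structures are the gas-phase ones throughout, and a solvent model is laid on them in single-point calculations. This step has a barrier of 39.5 kcal/mol in a conductor-like polarizable continuum model of acetonitrile and one of 40.2 kcal/mol in the SMD (solvation model based on density) continuum model of acetonitrile, a shift of +0.7 kcal/mol with the change of model. Among the steps counted for the class, 274 in all, eight of ten shifts lie from +0.7 kcal/mol to +1.3 kcal/mol, around a median of +1.1 kcal/mol; this step, itself counted, lies at the lower edge of that span. If a further step of this class is in question, the estimate of the barrier in the SMD model of acetonitrile is the value in the conductor-like model of acetonitrile plus 1.1 kcal/mol, plus or minus 0.4 kcal/mol (so far does the span reach from its median); that margin is on the change of model alone. On the present step 39.5 kcal/mol plus 1.1 kcal/mol comes out at 40.6 kcal/mol; the calculation in the SMD model of acetonitrile gives 40.2 kcal/mol, so that 0.4 kcal/mol lies between the two, inside the margin; with nothing added the gap would be 0.7 kcal/mol.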